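`CC[N:3](/[CH:2]=[N:1]/CC#N)[C:8](C)=O`

Bonds to make and break: C8-N1 and C8-N3, in `CC[N:3](/[CH:2]=[N:1]/CC#N)[C:8](C)=O>>CC/[N:3]=[CH:2]/[N:1](CC#N)[C:8](C)=O`. As drawn, from left to right, this step is a 1,3-shift of an acyl group between the two nitrogens of an amidine. Notes on the reactant, as drawn. It is one open-chain molecule. N3 carries three groups: an ethyl group, C2, and the acetyl group through its carbonyl carbon C8. C2 carries one hydrogen and has a single bond to N3 and a double bond to N1. N1 has one further substituent, a cyanomethyl group, whose methylene carbon links it to the cyano group. C8 has its methyl group and its carbonyl oxygen, and N3 is its one nitrogen partner. Now the changes. C8-N3 breaks and C8-N1 forms, with C2 standing between the two nitrogens in the chain. C2-N1 drops to a single bond and N3-C2 rises to a double bond. New in the product, an isomer of the reactant: N1 bears the acetyl group beside its cyanomethyl group and C2, and N3 now has its ethyl group and the double bond to C2.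

B3LYP-D3(BJ)/def2-SVP for energies, geometries and harmonic frequencies alike, an ideal gas at 298.15 K and 1 atm; in this class one molecule passes through the saddle point, and barriers count from the reactant at its lowest located minimum. To reach a free energy of activation the electronic barrier is corrected for zero-point energy, for thermal enthalpy and, through minus the temperature times its change, for entropy. This step's correction, -2.3 kcal/mol, is the barrier in free energy, 38.7 kcal/mol, less the electronic barrier, 41.0 kcal/mol. Taken alone the entropy term amounts to -0.3 kcal/mol; with one molecule, translation is kept and rotation nearly so, and what changes is vibration. 86 steps counted for the class: a median correction of -1.4 kcal/mol, four in five between -2.3 kcal/mol and -0.7 kcal/mol; this step's correction lies at the lower end of that range. With only the electronic barrier of a further step in hand: take off 1.4 kcal/mol, keep 0.9 kcal/mol as margin; at least four of five counted steps lay inside. The rule's answer for this step is 39.6 kcal/mol, the calculated barrier 38.7 kcal/mol; they part by 0.9 kcal/mol: inside the margin.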